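Let us start with what is drawn on the board. One partner is `C/[N+:3]([CH2-:8])=[CH:9]\C#N`: N3 carries a methyl group and a formal positive charge, C8 is a bare methylene end with the formal negative charge, and C9 bears one hydrogen and the cyano group. The other partner is `CS[C:5]#[C:7]C`: a triple bond between C5 and C7, with a methylthio group on C5 and a methyl group on C7. The product is `CS[C:5]1=[C:7](C)[CH2:8][N:3](C)[C@@H:9]1C#N`, a five-membered ring. To get there, C9-C5 forms and C8-C7 forms, so the carbon with the cyano group ends up next to the carbon with the methylthio group, and the methylene end meets the carbon with the methyl group. C5-C7 drops to a double bond inside the new ring, and N3-C9 drops to a single bond.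

Now we ask what our colleagues always ask: how high is the barrier? Before we write a number, we have to ask back. Counted from where? At which level of theory? In which medium? One saddle point, several honest answers.

We fix a convention: what follows is electronic energy at ωB97M-V/def2-TZVP on geometries from B3LYP-D3(BJ)/def2-SVP in the gas phase wherever nothing else is named, with each barrier counted from the separated molecules. With that agreed, the calculation gives a 2.6 kcal/mol barrier in electronic energy above the separated molecules at ωB97M-V/def2-TZVP//B3LYP-D3(BJ)/def2-SVP in the gas phase.

Is there a second place from which we can count? For that second starting point we have a 7.4 kcal/mol barrier in electronic energy above the complex of the two partners at ωB97M-V/def2-TZVP//B3LYP-D3(BJ)/def2-SVP in the gas phase. How far apart do the two zeros lie at the level of the geometries? There, counted from the complex of the two partners the barrier in electronic energy at B3LYP-D3(BJ)/def2-SVP in the gas phase is 6.4 kcal/mol higher than counted from the separated molecules. Keep basis-set superposition in mind: with a double-zeta basis, partners that sit close use each other's basis functions, so the complex and the saddle point both come out a few kcal/mol too low relative to the separated molecules.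

Next we keep every geometry as it is and change only the level. Side by side, on the geometries optimised at B3LYP-D3(BJ)/def2-SVP, the saddle point's and those of the minima on both sides, the barrier in electronic energy above the separated molecules in the gas phase comes to -0.2 kcal/mol at B3LYP-D3(BJ)/def2-SVP, 3.4 kcal/mol at M06-2X/def2-TZVP, -1.1 kcal/mol at PBE0-D3(BJ)/def2-SVP, 4.9 kcal/mol at ωB97X-D/def2-TZVP and 2.6 kcal/mol at ωB97M-V/def2-TZVP. We can also write each one as a shift against the level of the geometries. For one of them, in electronic energy in the gas phase, the change from B3LYP-D3(BJ)/def2-SVP to PBE0-D3(BJ)/def2-SVP//B3LYP-D3(BJ)/def2-SVP moves the barrier, counted from the separated molecules, by 0.9 kcal/mol, which counts as about the same. For another, in electronic energy in the gas phase, the change from B3LYP-D3(BJ)/def2-SVP to M06-2X/def2-TZVP//B3LYP-D3(BJ)/def2-SVP raises the barrier, counted from the separated molecules, by 3.6 kcal/mol. For a third, in electronic energy in the gas phase, the change from B3LYP-D3(BJ)/def2-SVP to ωB97X-D/def2-TZVP//B3LYP-D3(BJ)/def2-SVP raises the barrier, counted from the separated molecules, by 5.1 kcal/mol.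

What remains on our board is the medium, and we have two solvents, each described by two continuum models. For toluene, going from the gas phase to a conductor-like polarizable continuum model of toluene at B3LYP-D3(BJ)/def2-SVP, in electronic energy, raises the barrier, counted from the separated molecules, by 1.4 kcal/mol. With the other model of the same solvent, going from the gas phase to the SMD (solvation model based on density) continuum model of toluene at B3LYP-D3(BJ)/def2-SVP, in electronic energy, raises the barrier, counted from the separated molecules, by 1.8 kcal/mol. Turning to acetonitrile, going from the gas phase to a conductor-like polarizable continuum model of acetonitrile at B3LYP-D3(BJ)/def2-SVP, in electronic energy, raises the barrier, counted from the separated molecules, by 2.5 kcal/mol. And finally, going from the gas phase to the SMD (solvation model based on density) continuum model of acetonitrile at B3LYP-D3(BJ)/def2-SVP, in electronic energy, raises the barrier, counted from the separated molecules, by 2.6 kcal/mol.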